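`Fc1ccc([CH2:2]/[CH:7]=[CH:8]\[CH:5]=[CH:10]/[CH:9]=[CH2:11])cc1>>Fc1ccc(/[CH:2]=[CH:7]/[CH:8]=[CH:5]\[CH:10]=[CH:9]/[CH3:11])cc1`

`F[CH2:2]/[CH:7]=[CH:8]\[CH:5]=[CH:10]/[CH:9]=[CH2:11]>>F/[CH:2]=[CH:7]/[CH:8]=[CH:5]\[CH:10]=[CH:9]/[CH3:11]`

Taken from left to right as drawn, the one reaction is a [1,7]-sigmatropic hydrogen shift and so is the other.

The single change between the two structures is the group on C2: the 4-fluorophenyl member has a 4-fluorophenyl ring there, and the fluoro member has a fluorine atom. Each left-hand side is an open chain of seven carbons in the order C2, C7, C8, C5, C10, C9, C11. In it C2 is a saturated carbon holding H2 and the group, and C11 is a methylene end. Each right-hand side is built on the same chain of carbons, with C2 now a double-bond carbon and C11 a methyl end. For both reactions the drawing reads alike. The bond H2-C11 forms and the bond H2-C2 breaks. C2-C7, C8-C5 and C10-C9 each rise to a double bond, while C7-C8, C5-C10 and C9-C11 each drop to a single bond. The changed group stands directly on C2, an atom whose bonds change, on the left-hand side and on the right-hand side alike. On the left-hand side it shares that carbon with H2; on the right-hand side it shares it with the new double bond to C7. On each side it stands at the opposite end of the chain from C11.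

The four numbers rest on the structures optimised at B3LYP-D3(BJ)/def2-SVP, on which the harmonic frequencies are computed at the same level; both reaction energies are defined alike: the difference between the reactant and the product, each at its lowest located minimum, with the left-hand side subtracted; the four reaction energies are computed at B3LYP-D3(BJ)/def2-SVP for the gas phase; which member has the lower, that is the more negative, reaction energy is said only for differences above 1.0 kcal/mol; free energy is meant at 298.15 K, with each molecule as an ideal gas at 1 atm.

In electronic energy the reaction energy of the 4-fluorophenyl member is -7.8 kcal/mol and that of the fluoro member -4.7 kcal/mol, so that the 4-fluorophenyl member lies 3.1 kcal/mol lower.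

In free energy the 4-fluorophenyl member shows a reaction energy of -7.5 kcal/mol, the fluoro member one of -4.9 kcal/mol; the difference comes to 2.6 kcal/mol, and the lower value belongs to the 4-fluorophenyl member.

The fluoro member's reaction energy less the 4-fluorophenyl member's equals the energy of an exchange on paper, in which the fluoro member's reaction runs forwards and the 4-fluorophenyl member's backwards.

The shifts from electronic energy to free energy are +0.3 kcal/mol (the 4-fluorophenyl member) and -0.2 kcal/mol (the fluoro member); that takes the difference from +3.1 kcal/mol to +2.6 kcal/mol: a change of 0.5 kcal/mol.

In this class, where 140 pairs of 63 reactions are counted, the median shift of a reaction energy is 0.3 kcal/mol in size, the median change of a difference 0.5 kcal/mol; eight in ten differences change by 0.8 kcal/mol or less; a lower member can be named in electronic energy in 90 pairs: in free energy the same member is lower in 80, the other in none, and the call is too close in 10; this pair is part of that count.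

Looking ahead to the next pair of this class, the difference in free energy can be put equal to the one in electronic energy, a rule that is off by 0.8 kcal/mol or less eight times out of ten; in 80 of the 90 ranked pairs the lower member stays the same; here the difference is no steadier than a single reaction energy, whose median shift is 0.3 kcal/mol against 0.5 kcal/mol; the accuracy of the harmonic treatment is not what these counts test.

The rule, applied to this pair, misses by 0.5 kcal/mol, within the 0.8 kcal/mol allowed; in electronic energy as in free energy, the lower reaction energy belongs to the 4-fluorophenyl member.

How often such an estimate holds was counted on some computed cases of the class; for further cases it may hold less often.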